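The forecaster thought first of the sulfur. Where does that sulfur sit, and what does its molecule meet? The reaction as drawn is `CCS/[CH:7]=[CH:4]/[CH:2]=[CH2:9].FC[CH:1]=[O:5]>>CCS[C@@H:7]1[CH:4]=[CH:2][CH2:9][C@@H:1](CF)[O:5]1`.

As drawn, from left to right, this step is a hetero-Diels-Alder reaction of a diene with a heterodienophile.

Partner A is `[CH2:9]=[CH:2]/[CH:4]=[CH:7]/SCC`, which bears C2, C4, C7 and C9, and partner B is `[O:5]=[CH:1]CF`, which bears C1 and O5.

What can be read from the drawing alone? The ethylthio group hangs on C7, at one end of the chain of C7, C4, C2 and C9, and C9 is the bare methylene end. Partner B is an aldehyde, with its carbonyl carbon C1 carrying the fluoromethyl group. Two bonds must form, C9-C1 and C7-O5, and a six-membered ring closes. In the drawn product, C2-C4 rises to a double bond. C9-C2, C4-C7 and C1-O5 each drop to a single bond.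

What could be said from there with no calculation at hand? The forecaster reasoned that the sulfur would donate electron density along the chain and enrich C9. C9 should then be the most nucleophilic site of the pair, and C1 should be the most electrophilic. The forecaster expected the fluoromethyl group to pull electrons inductively and to sharpen C1 as an electrophile. It reasoned that this pull would ease the reaction against that of an unactivated aldehyde, and it judged that the lack of a catalyst would still count against the reaction. For the saddle point, the forecaster expected the carbon-carbon bond to run ahead of the carbon-oxygen bond. The carbon-oxygen distance should stay stretched, and the forming carbon-carbon bond should stay somewhat stretched too. The forecaster concluded that such a saddle point would be early.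

Each of these claims now needs its number, and each number needs a frame. Here the level is ωB97M-V/def2-TZVP//B3LYP-D3(BJ)/def2-SVP in the gas phase, energies are told in electronic energy and a barrier is measured from the separated molecules, save where something else is named. The path computed for this step runs through the exo saddle point, though the endo one is lower in energy.

What is the energy balance of the whole step? The calculation arrives at a -32.0 kcal/mol reaction energy at ωB97M-V/def2-TZVP//B3LYP-D3(BJ)/def2-SVP in the gas phase, in electronic energy, between the separate, relaxed molecules of the two sides.

What does each partner pay to take on its shape at the saddle point? The electronic distortion energy of partner B at B3LYP-D3(BJ)/def2-SVP in the gas phase, 17.8 kcal/mol, is smaller than that of partner A, 20.7 kcal/mol. Against that cost stands an electronic interaction energy of -27.4 kcal/mol between the two distorted partners at the transition state at B3LYP-D3(BJ)/def2-SVP in the gas phase.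

Does a continuum medium move the climb? Going from the gas phase to the SMD (solvation model based on density) continuum model of toluene at B3LYP-D3(BJ)/def2-SVP, in electronic energy, moves the barrier, counted from the separated molecules, by 0.8 kcal/mol: the two values count as about the same. For the second medium, going from the gas phase to the SMD (solvation model based on density) continuum model of acetonitrile at B3LYP-D3(BJ)/def2-SVP, in electronic energy, raises the barrier, counted from the separated molecules, by 1.2 kcal/mol.

Now the height of the barrier itself, which depends on the method applied. One set of structures, the saddle point and the minima on both sides as optimised at B3LYP-D3(BJ)/def2-SVP, gives a barrier in electronic energy above the separated molecules in the gas phase of 11.0 kcal/mol at B3LYP-D3(BJ)/def2-SVP, 18.0 kcal/mol at B3LYP/6-31G(d), 10.8 kcal/mol at B3LYP-D3(BJ)/6-31G(d), 16.7 kcal/mol at M06-2X/6-311+G(d,p) and 18.2 kcal/mol at ωB97M-V/def2-TZVP. The blind forecast of 22.0 kcal/mol for the barrier in electronic energy above the separated molecules at ωB97M-V/def2-TZVP//B3LYP-D3(BJ)/def2-SVP in the gas phase lies 3.8 kcal/mol over the calculated value.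

Next, where do the atoms stand at the top of that climb? For the carbon-carbon bond, the path runs to a C9-C1 distance of 1.53 Å at the product end of the path, and the optimised saddle point has a C9-C1 distance of 1.89 Å at the transition state. The forecast of 2.05 Å for C9-C1 is 0.16 Å longer than the calculated value.

The oxygen side needs the same two numbers. Its bond comes to a C7-O5 distance of 1.41 Å at the product end of the path, and the saddle point has a C7-O5 distance of 2.36 Å at the transition state. The forecast of 2.50 Å for C7-O5 is 0.14 Å longer than the calculated value and counts as a hit.

Lengths alone leave open how far each bond has come, and a second measure is needed for that. Here, charges are IAO charges and bond orders are Wiberg bond orders in the IAO basis, at B3LYP-D3(BJ)/def2-SVP. The saddle point carries a C9-C1 bond order of 0.54 at the transition state and a C7-O5 bond order of 0.19. Along the old chain it has a C2-C4 bond order of 1.43, a C9-C2 bond order of 1.34 and a C4-C7 bond order of 1.45. The carbonyl shows a C1-O5 bond order of 1.41.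

Is there an intermediate to reckon with? The path has a single stage, and the calculation assigns a synchronicity of 0.53 at the transition state.

What share of the change is made at the top? C9-C1 has made 55% of its change in bond order at the transition state, and C7-O5 has made 20% of its change in bond order. On average the two forming bonds stand at 37% of their change in bond order. The blind forecast that the transition state would be early holds: the saddle point is early.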